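Look first at what sits on the reacting atoms in `Fc1cccc([N:4]=[N+:1]=[N-:3])c1.O=[N+]([O-])[C:2]1=[CH:8]CCC1>>O=[N+]([O-])[C@:2]12CCC[C@H:8]1[N:3]=[N:1][N:4]2c1cccc(F)c1`. The aryl ring, with a fluorine in the meta position, hangs on N4, and N3 is the bare end of the azide chain. C2 carries the nitro group, C8 carries one hydrogen, and both belong to a five-membered carbon ring.

As drawn, from left to right, this step is a 1,3-dipolar cycloaddition of an azide to an alkene.

Which bonds must change? N4-C2 forms, N3-C8 forms, C2-C8 drops to a single bond and N4-N1 drops to a single bond. At the transition state the reacting atoms form a ring of five atoms.

What would a forecaster make of this? The forecaster reasoned that the nitro group would make the alkene strongly electron-poor. It mistook the pairing of N3 with C8 and N4 with C2 for the electronically matched one, which would instead join the azide's nucleophilic end, N4, to the electrophilic C8. It thought the meta fluorine would damp the addition only slightly. In its view, the supposedly matched pairing on a nitro-activated alkene should keep the barrier down. The forecaster argued that trading two pi bonds for two sigma bonds should release much energy, and that the lost conjugation between nitro group and alkene should trim the gain.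

Now for the energies. The level is ωB97M-V/def2-TZVP//B3LYP-D3(BJ)/def2-SVP in the gas phase, the energies are given in electronic energy and a barrier is counted from the separated molecules, unless something else is named. The calculation gives a 15.4 kcal/mol barrier in electronic energy above the separated molecules at ωB97M-V/def2-TZVP//B3LYP-D3(BJ)/def2-SVP in the gas phase. The blind forecast of 18.0 kcal/mol for the barrier in electronic energy above the separated molecules at ωB97M-V/def2-TZVP//B3LYP-D3(BJ)/def2-SVP in the gas phase was 2.6 kcal/mol too high.

What does that barrier become in other kinds of energy? Zero-point energy brings you to a 16.4 kcal/mol barrier in electronic energy with zero-point energy above the separated molecules at ωB97M-V/def2-TZVP//B3LYP-D3(BJ)/def2-SVP in the gas phase. With enthalpy you have a 15.8 kcal/mol barrier in enthalpy above the separated molecules at ωB97M-V/def2-TZVP//B3LYP-D3(BJ)/def2-SVP in the gas phase. In free energy you meet a 30.2 kcal/mol barrier in free energy (harmonic, 1 atm) above the separated molecules at ωB97M-V/def2-TZVP//B3LYP-D3(BJ)/def2-SVP in the gas phase.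

The treatment of low modes after Grimme gives each vibration an entropy between that of a harmonic oscillator and that of a free rotor, the softer vibration sitting closer to the rotor, while zero-point energy and enthalpy stay harmonic. Under that treatment the saddle point carries a 31.0 kcal/mol barrier in free energy (low modes after Grimme, 1 atm) above the separated molecules at ωB97M-V/def2-TZVP//B3LYP-D3(BJ)/def2-SVP in the gas phase. Change the standard state and you read a 29.1 kcal/mol barrier in free energy (low modes after Grimme, 1 M) above the separated molecules at ωB97M-V/def2-TZVP//B3LYP-D3(BJ)/def2-SVP in the gas phase. The harmonic treatment at that standard state gives a 28.3 kcal/mol barrier in free energy (harmonic, 1 M) above the separated molecules at ωB97M-V/def2-TZVP//B3LYP-D3(BJ)/def2-SVP in the gas phase.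

From where do you count? The other zero is the complex that the two partners form. From that minimum the calculation places a 22.7 kcal/mol barrier in electronic energy above the complex of the two partners at ωB97M-V/def2-TZVP//B3LYP-D3(BJ)/def2-SVP in the gas phase. The same saddle point carries a 24.5 kcal/mol barrier in free energy (low modes after Grimme, 1 atm) above the complex of the two partners at ωB97M-V/def2-TZVP//B3LYP-D3(BJ)/def2-SVP in the gas phase. How far apart do the two zeros lie? Counted from the complex of the two partners the barrier in electronic energy at B3LYP-D3(BJ)/def2-SVP in the gas phase is 9.8 kcal/mol higher than counted from the separated molecules. The depth of the complex is no sharp number here: in a double-zeta basis close partners borrow each other's basis functions, and that lowers both the complex and the transition state by a few kcal/mol against the separated molecules.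

Where does the step lead? The step has a reaction energy of -26.9 kcal/mol in electronic energy between the minima at the two ends of the path at ωB97M-V/def2-TZVP//B3LYP-D3(BJ)/def2-SVP in the gas phase. The path shows a reaction energy of -21.3 kcal/mol in electronic energy between the minima at the two ends of the path at B3LYP-D3(BJ)/def2-SVP in the gas phase. You also get a reaction energy of -34.3 kcal/mol in electronic energy between the separate, relaxed molecules of the two sides at ωB97M-V/def2-TZVP//B3LYP-D3(BJ)/def2-SVP in the gas phase. The blind forecast of -30.0 kcal/mol for the reaction energy in electronic energy between the separate, relaxed molecules of the two sides at ωB97M-V/def2-TZVP//B3LYP-D3(BJ)/def2-SVP in the gas phase was 4.3 kcal/mol too high.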